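On seeing `O=c1o[cH:7][cH:3][cH:9][cH:8]1.CN(C)[CH:4]=[CH2:5]>>CN(C)[C@@H:4]1[C@H:8]2C(=O)O[C@H:7]([CH:3]=[CH:9]2)[CH2:5]1`, the forecaster thought that the electronic demand of the two molecules would be very different and would shape the transition state. As drawn, from left to right, this step is a Diels-Alder reaction of a 2-pyrone with an alkene. Partner A is `O=c1[cH:8][cH:9][cH:3][cH:7]o1`, which bears C3, C7, C8 and C9, and partner B is `[CH2:5]=[CH:4]N(C)C`, which bears C4 and C5. Partner A is a six-membered ring holding a carbonyl group. In that ring C7 stands beside the ring oxygen, and C8 stands beside the carbonyl carbon. On partner B the dimethylamino group sits on C4, and C5 is the methylene end. Two bonds form, C8-C4 and C7-C5. In the same step C9-C3 rises to a double bond, C8-C9 and C3-C7 drop to single bonds, and C4-C5 drops to a single bond.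

The forecaster reasoned that the dimethylamino group would push electron density onto C5 and that C5 would become a strong nucleophilic end. It argued that the lactone carbonyl would pull density out of the ring and that C7 would act as the accepting end. The natural pairing should then be C5 attacking C7. The forecaster expected C7-C5 to be well formed at the transition state, and it expected C8-C4 to remain a long contact that closes only afterwards.

For the barrier, the forecaster reasoned that the ring would pay something for the stabilization it gives up on becoming the bicyclic adduct. It judged that the pairing of the two partners would more than make up for that cost. The forecaster concluded that the pairing would keep the barrier down. The forecaster also concluded that a step forming two sigma bonds and running strongly downhill should have an early transition state resembling the reactants.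

Now to the calculation. It locates a saddle point with a single imaginary frequency of 439i cm-1, and the path has a single stage. Start with the bond between the ring carbon beside the oxygen and the methylene end. The optimised structure has a C7-C5 distance of 1.91 Å at the transition state. The forecast of 2.08 Å for C7-C5 turned out 0.17 Å too long. The other new bond comes in with a C8-C4 distance of 2.96 Å. The forecast of 2.80 Å for C8-C4 turned out 0.16 Å too short. For scale, the finished adduct carries a C7-C5 distance of 1.54 Å at the product end of the path and a C8-C4 distance of 1.59 Å.

Distances alone tell a chemist only part of how far the bonds have come. By bond order is meant the Wiberg bond order in the IAO basis, by charge the IAO charge, at B3LYP-D3(BJ)/def2-SVP. The saddle point shows C7-C5 with a bond order of 0.55 at the transition state and C8-C4 with a bond order of 0.12. Inside the ring the same structure has C9-C3 with a bond order of 1.47, C8-C9 with a bond order of 1.42 and C3-C7 with a bond order of 1.24. The old alkene link shows C4-C5 with a bond order of 1.33. C7-C5 has covered 56% of the way to its product bond order, and C8-C4 has covered 13% of the way to its product bond order. On average the two forming bonds stand at 35% of their change in bond order. The blind forecast that the transition state would be early holds: the transition state is early.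

Next comes the traffic of electrons between the two molecules. Partner B has given up 0.35 e of charge at the transition state, and partner A has taken up 0.35 e of charge at the transition state. For the separate molecules, the gap from the HOMO of partner A to the LUMO of partner B at B3LYP-D3(BJ)/def2-SVP, 7.8 eV, is larger than the gap from the HOMO of partner B to the LUMO of partner A at B3LYP-D3(BJ)/def2-SVP, 3.4 eV.

That leaves the energy. What follows is electronic energy with zero-point energy at ωB97M-V/def2-TZVP on geometries from B3LYP-D3(BJ)/def2-SVP in the gas phase, with each barrier counted from the separated molecules, wherever nothing else is named. The step as a whole comes with a reaction energy of -19.4 kcal/mol between the separate, relaxed molecules of the two sides, in electronic energy with zero-point energy at ωB97M-V/def2-TZVP//B3LYP-D3(BJ)/def2-SVP in the gas phase. One set of structures, the saddle point and the minima on both sides as optimised at B3LYP-D3(BJ)/def2-SVP, gives a barrier in electronic energy with zero-point energy above the separated molecules in the gas phase of 12.1 kcal/mol at B3LYP-D3(BJ)/def2-SVP, 15.5 kcal/mol at B3LYP-D3(BJ)/def2-TZVP, 14.2 kcal/mol at M06-2X/6-311+G(d,p), 17.4 kcal/mol at ωB97X-D/def2-TZVP and 17.7 kcal/mol at ωB97M-V/def2-TZVP. The blind forecast of 11.0 kcal/mol for the barrier in electronic energy with zero-point energy above the separated molecules at ωB97M-V/def2-TZVP//B3LYP-D3(BJ)/def2-SVP in the gas phase turned out 6.7 kcal/mol too low.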